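The problem as set: `C[CH:7]=[O:1].C/[CH:2]=[CH:3]\O>>C[C@@H:7]1[O:1][C@@H:2](C)[CH:3]1O`. An aldehyde and an enol are to close a four-membered ring holding one oxygen. How high is the barrier, and which of the two new bonds is further along at the transition state? The convention for the answer is this: unless something else is named, an energy here is an electronic energy at B3LYP-D3/TZVP in the gas phase, and a barrier is counted from the separate reactants, each as the data set optimised it on its own. The energies are the RGD1 data set's own, at B3LYP-D3/TZVP; the set assigned the saddle point to this reaction with a trained classifier and reports no path followed from it at a DFT level; bond orders and charges are ours, at B3LYP-D3(BJ)/def2-SVP on the data set's geometries.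

I read the structures. The aldehyde `C[CH:7]=[O:1]` carries the double bond C7-O1. The enol `C/[CH:2]=[CH:3]\O` carries the double bond C3-C2, with the hydroxyl group on C3 and a methyl group on C2. The product `C[C@@H:7]1[O:1][C@@H:2](C)[CH:3]1O` is one molecule, a ring of four atoms: C7, O1, C2, C3. So two bonds are new. C7-C3 forms. O1-C2 forms. C7-O1 drops to a single bond, and C3-C2 drops to a single bond. The four reacting atoms make a ring of four at the transition state. That fixes the kind of step I am dealing with.

Now the height. The forecaster reasoned that a four-centre addition of two double bonds would be electronically disfavoured. It reasoned that this alone should demand a high barrier. The forecaster thought the hydroxyl group would make C2 the nucleophilic end of the enol, and it thought C7 would be the electrophilic end of the aldehyde. The forecaster judged the pairing of C7 with C3 and of O1 with C2 to be the mismatched one, so it expected no help from charge separation. I commit to asking the calculation. It gives a barrier of 56.7 kcal/mol in electronic energy at B3LYP-D3/TZVP in the gas phase (above the separate reactants, each as the data set optimised it on its own). On the height, the blind forecast of 39.0 kcal/mol for the barrier in electronic energy at B3LYP-D3/TZVP in the gas phase (above the separate reactants, each as the data set optimised it on its own) came out 17.7 kcal/mol too low.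

What lies on the other side? For the ring the calculation gives a reaction energy of -0.9 kcal/mol in electronic energy at B3LYP-D3/TZVP in the gas phase (between the molecules of the two sides, each as the data set optimised it on its own). For the way back it gives a reverse barrier of 57.6 kcal/mol in electronic energy at B3LYP-D3/TZVP in the gas phase (above the product as the data set optimised it on its own).

Next the geometry. The forecaster expected C7-C3 to be the shorter contact, since it thought the overlap of a carbonyl carbon with an alkene carbon would be the better one. It expected O1-C2 to be the longer of the two. The calculated saddle point shows C7-C3 at 1.81 Å and O1-C2 at 2.21 Å at the transition state. On the carbon-carbon contact, the forecast of 2.02 Å for C7-C3 came out 0.21 Å too long. On the oxygen-carbon contact, the forecast of 2.20 Å for O1-C2 came out 0.01 Å too short, which counts as a hit.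

Lengths of two different kinds of bond are hard to set side by side. I want bond orders. A word on what they mean here: charges are IAO charges and bond orders are Wiberg bond orders in the IAO basis, at B3LYP-D3(BJ)/def2-SVP on the data set's geometries. On the two new bonds, the bond order of O1-C2 at the transition state, 0.33, is smaller than that of C7-C3, 0.58. As shares of the change between reactant and product: C7-C3 has made 60% of its change in bond order at the transition state, and O1-C2 has made 35% of its change in bond order. The two old double bonds appear as C3-C2 with a bond order of 1.20 and C7-O1 with a bond order of 1.27. How evenly do the four bonds change? The calculation gives a synchronicity of 0.74 at the transition state.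

One more check, on where charge sits in the four-atom ring. The aldehyde atoms carry a charge of -0.61 e on O1 at the transition state and a charge of 0.22 e on C7. The enol atoms carry a charge of -0.02 e on C3 and a charge of 0.11 e on C2.

Both questions now have their numbers.

In short: a barrier of 56.7 kcal/mol in electronic energy at B3LYP-D3/TZVP in the gas phase (above the separate reactants, each as the data set optimised it on its own); C7-C3 further along than O1-C2 at the transition state.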